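I start with what is drawn: `C[Si](C)(C)[C@@H:5]1[C:3](=O)[CH:2]=[C:4]1c1ccccn1`. The ring has four carbons. C5 carries the trimethylsilyl group and one hydrogen. C3 is the carbonyl carbon. C2 carries one hydrogen and stands in a double bond to C4. C4 carries the pyridine ring, joined through the carbon next to the ring nitrogen. The silicon group therefore sits on one end of the C3-C5 bond. The pyridine ring sits on C4, the next atom along.

What can this ring do? It can open. I write that step down: `C[Si](C)(C)[C@@H:5]1[C:3](=O)[CH:2]=[C:4]1c1ccccn1>>C[Si](C)(C)/[CH:5]=[C:4](/c1ccccn1)[CH:2]=[C:3]=O`. C3-C5 breaks. C3-C2 rises to a double bond. C4-C5 rises to a double bond. C2-C4 drops to a single bond. C2, C3 and the oxygen now make a ketene arm on C4.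

The new alkene has two geometries, and that is the fork. The rival step uses the same atoms: `C[Si](C)(C)[C@@H:5]1[C:3](=O)[CH:2]=[C:4]1c1ccccn1>>C[Si](C)(C)/[CH:5]=[C:4](\c1ccccn1)[CH:2]=[C:3]=O`. Both paths change the same four bonds. They go by the names of their alkenes. The E-alkene has the silicon group and the ketene arm on the same side of C4-C5. The Z-alkene has the silicon group and the pyridine ring on the same side of it.

Next comes a forecast made from these structures alone. The forecaster reasoned that the silicon group would rotate outward on the way to the Z-alkene. It reasoned that the same group would rotate inward on the way to the E-alkene. The forecaster thought that the inward turn would push a large group into the space of the breaking bond and the ketene. The forecaster argued that a weak donor pointing away from the ring would stabilise the developing orbital at C5 better, but was probably mistaken to treat the silicon group as a donor, since silyl groups usually act as σ* acceptors in such ring openings. It thought that the pyridine ring would hinder the outward position less than the ketene would hinder the inward side. The forecaster expected that the Z-alkene path would have the lower barrier. The forecaster guessed a size for that gap as well.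

Time for energies. What follows is electronic energy at ωB97M-V/def2-TZVP on geometries from B3LYP-D3(BJ)/def2-SVP in the gas phase wherever nothing else is named, with each barrier counted from the reactant at its lowest located minimum.

On the two barriers in the calculation, the blind forecast that the Z-alkene path would have the lower barrier does not hold: the barrier in electronic energy above the reactant at its lowest located minimum at ωB97M-V/def2-TZVP//B3LYP-D3(BJ)/def2-SVP in the gas phase on the E-alkene path, 25.0 kcal/mol, is lower than that on the Z-alkene path, 28.0 kcal/mol. The blind forecast of 4.0 kcal/mol for the gap by which the Z-alkene path would lie below the other, both barriers taken in electronic energy above the reactant at its lowest located minimum at ωB97M-V/def2-TZVP//B3LYP-D3(BJ)/def2-SVP in the gas phase, came out 7.0 kcal/mol too large.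

I fix the gap itself: the barrier in electronic energy above the reactant at its lowest located minimum at ωB97M-V/def2-TZVP//B3LYP-D3(BJ)/def2-SVP in the gas phase of the E-alkene path lies 3.0 kcal/mol below that of the Z-alkene path. The E-alkene path is favoured over the Z-alkene path, of the paths computed.

Now the transition states. I look at the breaking bond. In the optimised structures, C3-C5 at the Z-alkene transition state, 2.11 Å, is shorter than that bond at the E-alkene transition state, 2.15 Å. Bond orders are Wiberg bond orders in the IAO basis, at B3LYP-D3(BJ)/def2-SVP. As for the position along each path, the transition state is central in both paths.

Now the energy of the whole step, as computed. The reaction energy in electronic energy between the separate, relaxed molecules of the two sides at ωB97M-V/def2-TZVP//B3LYP-D3(BJ)/def2-SVP in the gas phase on the E-alkene path, 3.9 kcal/mol, is higher than that on the Z-alkene path, 2.1 kcal/mol.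

I turn to the level used for the geometries. The calculation has a second pair of barriers there. The barrier in electronic energy above the reactant at its lowest located minimum at B3LYP-D3(BJ)/def2-SVP in the gas phase on the Z-alkene path, 24.9 kcal/mol, is higher than that on the E-alkene path, 23.1 kcal/mol.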